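Question: which bonds change when `C[C@@H](C=O)C(N)=O` closes to `C[C@@H]1C(=O)O[C@H]1N`, what does the saddle point look like, and how high is the barrier?

Read the labelled reaction `C[C@@H]([CH:1]=[O:6])[C:5](=O)[NH2:8]>>C[C@H]1[C@H:1]([NH2:8])[O:6][C:5]1=O` as drawn. C1 is the carbon of an aldehyde group and carries the doubly bonded oxygen O6. C5 is the carbon of a primary amide group and carries its own carbonyl oxygen and the amino nitrogen N8. Both carbons are bonded to one stereocentre, which also bears a methyl group. In the product that stereocentre, C1, O6 and C5 make a ring of four atoms, and N8 stands on C1. Three bonds change as drawn. C1-N8 forms. O6-C5 forms. C5-N8 breaks. The reacting atoms C1, O6, C5 and N8 themselves make a ring of four atoms at the saddle point.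

The forecaster reasoned that nitrogen gives up the stabilisation of the amide when it leaves the acyl carbon. It reasoned that an aldehyde oxygen is a weak nucleophile and that an amide carbon is a poor electrophile. The forecaster pictured a compact arrangement of small rings, which should bend the bonds badly and give poor overlap. From these reasons it expected a very high barrier. The forecaster thought the transition state would be late, with the amide carbon-nitrogen bond largely broken and much stretched. It expected the new bond from nitrogen to the aldehyde carbon to be still long. The forecaster argued that a short, strong amide bond should lose its bond order quickly on stretching, so that C5-N8 would be ahead of C1-N8.

The saddle point and the energies at B97-D3/def2-mSVP are those of the data set of Grambow, Pattanaik and Green: enthalpies in the gas phase, each side as the set optimised it. The set checked that the motion of the imaginary mode fits the bonds that change and reports no path followed down from the saddle point. Bond orders (Wiberg, IAO basis) and IAO charges are ours, at B3LYP-D3(BJ)/def2-SVP on the set's geometries, as is any energy named at that level.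

How long are the three bonds? The calculation gives C1-N8 at 1.57 Å and O6-C5 at 2.11 Å and C5-N8 at 1.83 Å at the transition state. On the new bond to nitrogen: the forecast of 2.05 Å for C1-N8 came out 0.48 Å too long. On the breaking amide bond: the forecast of 1.95 Å for C5-N8 came out 0.12 Å too long, which counts as a hit.

How far has each bond come? In bond order, C1-N8 has made 71% of its change in bond order, C5-N8 has made 57% of its change in bond order, and O6-C5 has made 27% of its change in bond order. For the ring-closing bond, at the transition state, C1-N8 is further along than O6-C5, and at the transition state, O6-C5 is less advanced than C5-N8. On the two bonds to nitrogen: the blind forecast that C5-N8 would be further along than C1-N8 at the transition state is one that the numbers lean against: they put C1-N8 ahead, though not by enough on every measure for a firm call. The aldehyde oxygen carries -0.37 e on O6 in the reactant and -0.62 e on O6 at the transition state. As to position, this is a central transition state.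

How high is the climb? The calculation gives a 55.3 kcal/mol barrier above the reactant. On this height: the blind forecast of 58.0 kcal/mol for the barrier came out 2.7 kcal/mol too high. Comparing the two sides, the calculation gives a reaction energy that comes to 7.7 kcal/mol. For the way back it gives a 47.7 kcal/mol reverse barrier above the product.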